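What do the atoms do in this step, and what margin do I keep on its barrier when a further step of its class comes up?

Start with the groups on the reacting atoms in `FC(F)[C:8]#[N+:1][S-:4].CO[C:2]1=[CH:7]CCC1=O>>CO[C@:2]12C(=O)CC[C@H:7]1[S:4][N:1]=[C:8]2C(F)F`: a difluoromethyl group sits on C8, and a methoxy group sits on C2. The step drawn here, read from left to right, is a 1,3-dipolar cycloaddition of a nitrile sulfide to an alkene. The nitrile sulfide is drawn as a chain of C8, N1 and S4, with a triple bond between C8 and N1, a positive formal charge on N1 and a negative one on S4. The alkene is a cyclopentenone, and its double bond C2-C7 lies inside the five-membered ring. C2 stands next to the ketone carbon, while C7 bears one hydrogen and stands next to a ring methylene. Two bonds form: C8-C2 joins the nitrile carbon to the methoxy-bearing carbon, and S4-C7 joins the sulfur to the other alkene carbon. C2-C7 drops to a single bond, and C8-N1 is drawn double in the product, where N1 and S4 carry no formal charge. The new five-membered ring holds C2, C8, N1, S4 and C7, and it shares C2 and C7 with the carbocycle.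

As its zero a barrier has the separated molecules; every barrier here is an electronic energy at B3LYP-D3(BJ)/def2-SVP; every structure stays as optimised in the gas phase; a solvent model changes the energy alone. In the gas phase this step's barrier is 2.1 kcal/mol; in a conductor-like polarizable continuum model of toluene it is 4.8 kcal/mol, and the shift is +2.7 kcal/mol. Taking the 570 counted steps of the class together, the shifts centre on a median of +1.4 kcal/mol, with eight of ten inside +0.9 kcal/mol to +2.3 kcal/mol; this step is one of the counted; it lies above that span. When a further step of the class is taken up, its barrier in the gas phase plus 1.4 kcal/mol stands for the one in the conductor-like model of toluene, the margin being 0.9 kcal/mol (so far does the span reach from its median); the margin speaks of the shift alone and leaves open whether the continuum model is right; the margin of this class is larger than half of its median shift (0.9 kcal/mol against 1.4 kcal/mol): in eight of ten counted steps the barrier shifts the same way, by +0.9 kcal/mol at one end and +2.3 kcal/mol at the other. On the present step 2.1 kcal/mol plus 1.4 kcal/mol comes out at 3.5 kcal/mol, and the calculation in the conductor-like model of toluene has 4.8 kcal/mol, a distance of 1.3 kcal/mol, outside the margin; the barrier in the gas phase, left as it is, lies 2.7 kcal/mol from the value computed in the conductor-like model of toluene.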